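In the reaction `C=[CH:1][NH:2][CH2:6]/[N:9]=C\C>>[NH:2]=[CH2:6].C=[CH:1]/[N:9]=C/C`, the new bond C1-N9 has to form, and N2-C1 and C6-N9 have to break. C6-N2 rises to a double bond. Read from the structures, the vinyl group of `C=[CH:1][NH:2][CH2:6]/[N:9]=C\C` is carried by its carbon C1 from N2 to N9. N2 and C6 leave as `[CH2:6]=[NH:2]`, and the remaining atoms make up `C=[CH:1]/[N:9]=C/C`. On both sides of the arrow, N9 keeps its double bond to the carbon that bears the methyl group. C1, N2, C6 and N9 are the reacting atoms, and at the saddle point they form a ring of four atoms.

The saddle point and the minima on both sides were optimised at B3LYP-D3(BJ)/def2-SVP in the gas phase. How high does this saddle point stand above the minimum at the reactant end? How far does that number differ from level to level on the same optimised structures? And what is the reaction energy at each level?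

What follows is electronic energy at B3LYP-D3(BJ)/def2-SVP in the gas phase wherever nothing else is named, with each barrier counted from the minimum at the reactant end of the path. The other two levels enter as single points on those optimised structures, and their shifts come first. In electronic energy in the gas phase, the change from B3LYP-D3(BJ)/def2-SVP to B3LYP/def2-SVP//B3LYP-D3(BJ)/def2-SVP moves the barrier, counted from the minimum at the reactant end of the path, by 0.1 kcal/mol, which counts as about the same. The second single point changes both the functional and the basis set. In electronic energy in the gas phase, the change from B3LYP-D3(BJ)/def2-SVP to ωB97M-V/def2-TZVP//B3LYP-D3(BJ)/def2-SVP lowers the barrier, counted from the minimum at the reactant end of the path, by 1.2 kcal/mol. Now the barriers themselves, in the same order of levels, beginning with the level of the geometry. The barrier in electronic energy above the minimum at the reactant end of the path in the gas phase, always with the saddle point and the minima on both sides as optimised at B3LYP-D3(BJ)/def2-SVP, comes to 71.2 kcal/mol at B3LYP-D3(BJ)/def2-SVP, 71.0 kcal/mol at B3LYP/def2-SVP and 70.0 kcal/mol at ωB97M-V/def2-TZVP.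

The last question concerns the two minima alone, with the saddle point left aside, and the levels keep their order. The calculation gives a reaction energy of 14.7 kcal/mol in electronic energy between the minima at the two ends of the path at B3LYP-D3(BJ)/def2-SVP in the gas phase. Next comes a reaction energy of 12.3 kcal/mol in electronic energy between the minima at the two ends of the path at B3LYP/def2-SVP//B3LYP-D3(BJ)/def2-SVP in the gas phase. The third value is a reaction energy of 14.8 kcal/mol in electronic energy between the minima at the two ends of the path at ωB97M-V/def2-TZVP//B3LYP-D3(BJ)/def2-SVP in the gas phase.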